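If you change nothing but the group on one carbon of a diene, how high is the climb to the transition state, and what else changes from member to member along with it? Let us work through four dienes, each meeting the same ester, `C=CC(=O)OC`. The dienes are `C=CC(=C)Cl`, `C=CC(=C)C(F)(F)F`, `C=CC(=C)C` and `C=CC(=C)F`: the chloro, trifluoromethyl, methyl and fluoro members, in that order.

Start with what all four share. Here is the chloro case, written out with its labels: `Cl[C:3]([CH:5]=[CH2:8])=[CH2:6].COC(=O)[CH:4]=[CH2:7]>>COC(=O)[C@@H:4]1[CH2:8][CH:5]=[C:3](Cl)[CH2:6][CH2:7]1`. The other three carry the same labels on the reacting atoms. Follow those atoms with me. The diene offers the chain C6, C3, C5, C8, and the ester offers C4 and C7. Two new bonds form, C8-C4 and C6-C7, and at the transition state the reacting atoms form a ring of six atoms. No bond breaks outright. What happens to the others? C3-C6 drops to a single bond, C8-C5 drops to a single bond, C4-C7 drops to a single bond, and C5-C3 rises to a double bond. Where does the double bond of the product stand? Between C3 and C5, inside a six-membered ring, with C3 still carrying its group.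

Now, what differs? Just that group on C3. Where does it sit relative to the reacting atoms? Right on the diene chain. C3 is bonded directly to C6, one end of the new bond C6-C7, and also to C5. The other new bond, C8-C4, lies at the opposite end of the chain, with C5 between it and C3. The ester group stays on C4 in every member. You can sort the groups by the atom that touches C3: the chloro and fluoro members place a halogen atom there, while the trifluoromethyl and methyl members place a carbon atom there.

How high, then, is the barrier in each group? One convention comes ahead of any energy: unless something else is named, an energy here is an electronic energy at ωB97M-V/def2-TZVP on geometries from B3LYP-D3(BJ)/def2-SVP in the gas phase, and a barrier is counted from the separated molecules. Take one member from each group, and the calculation has it that the barrier in electronic energy above the separated molecules at ωB97M-V/def2-TZVP//B3LYP-D3(BJ)/def2-SVP in the gas phase for the chloro member, 17.0 kcal/mol, is higher than that for the trifluoromethyl member, 15.5 kcal/mol. Now the other pair, again one from each group: the barrier in electronic energy above the separated molecules at ωB97M-V/def2-TZVP//B3LYP-D3(BJ)/def2-SVP in the gas phase for the methyl member, 16.8 kcal/mol, is lower than that for the fluoro member, 18.0 kcal/mol. Those four values give you a range of 2.5 kcal/mol between the lowest and the highest value of the barrier in electronic energy above the separated molecules at ωB97M-V/def2-TZVP//B3LYP-D3(BJ)/def2-SVP in the gas phase in the series.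

What else changes from member to member? Take one quantity at a time, beginning with the energy difference between the two sides of the reaction. The calculation arrives at a reaction energy of -48.2 kcal/mol in electronic energy between the separate, relaxed molecules of the two sides at ωB97M-V/def2-TZVP//B3LYP-D3(BJ)/def2-SVP in the gas phase for the chloro member. Beside it stands a reaction energy of -50.1 kcal/mol in electronic energy between the separate, relaxed molecules of the two sides at ωB97M-V/def2-TZVP//B3LYP-D3(BJ)/def2-SVP in the gas phase for the trifluoromethyl member. Next we have a reaction energy of -46.9 kcal/mol in electronic energy between the separate, relaxed molecules of the two sides at ωB97M-V/def2-TZVP//B3LYP-D3(BJ)/def2-SVP in the gas phase for the methyl member. The set is complete with a reaction energy of -47.2 kcal/mol in electronic energy between the separate, relaxed molecules of the two sides at ωB97M-V/def2-TZVP//B3LYP-D3(BJ)/def2-SVP in the gas phase for the fluoro member.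

Leave the energies now and look at the saddle point itself. You need one more convention for that: bond orders are Wiberg bond orders in the IAO basis, at B3LYP-D3(BJ)/def2-SVP. Which of the two new bonds has come further? Begin with the distances: C6-C7 at the transition state of the chloro member, 2.11 Å, is shorter than C8-C4, 2.46 Å. Turn to the trifluoromethyl member and you read 2.47 Å for C8-C4 and 2.13 Å for C6-C7 at the transition state of the trifluoromethyl member. Then you read 2.46 Å for C8-C4 and 2.09 Å for C6-C7 at the transition state of the methyl member. Alongside that you have 2.45 Å for C8-C4 and 2.11 Å for C6-C7 at the transition state of the fluoro member.

How does that look in bond orders? Counting the change from reactants to product, C8-C4 has made 25% of its change in bond order at the transition state of the chloro member, and C6-C7 has made 43% of its change in bond order. Run the same count on `[CH2:8]=[CH:5][C:3](=[CH2:6])C(F)(F)F`: C8-C4 has made 25% of its change in bond order at the transition state of the trifluoromethyl member, and C6-C7 has made 41% of its change in bond order. Then `[CH2:8]=[CH:5][C:3](=[CH2:6])C`: C8-C4 has made 25% of its change in bond order at the transition state of the methyl member, and C6-C7 has made 44% of its change in bond order. And `[CH2:8]=[CH:5][C:3](=[CH2:6])F`: C8-C4 has made 25% of its change in bond order at the transition state of the fluoro member, and C6-C7 has made 43% of its change in bond order.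

Where on the path, finally, do these saddle points stand? In the calculation, the transition state is early in all four members.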